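Which bonds change in this step, and how high is its barrier? In `O=c1o[cH:5][cH:2][cH:9][cH:1]1` the ring oxygen sits on C5 and the ring carbonyl group sits on C1, while C2 and C9 lie between these two carbons; each of the four carbons carries one hydrogen. In `Fc1c(F)c(F)c([CH:6]=[CH2:3])c(F)c1F` the pentafluorophenyl group sits on C6, and C3 is a methylene end. The reaction as drawn is `O=c1o[cH:5][cH:2][cH:9][cH:1]1.Fc1c(F)c(F)c([CH:6]=[CH2:3])c(F)c1F>>O=C1O[C@H:5]2[CH:2]=[CH:9][C@@H:1]1[CH2:3][C@H:6]2c1c(F)c(F)c(F)c(F)c1F`. The step drawn here, read from left to right, is a Diels-Alder reaction of a 2-pyrone with an alkene.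

Two bonds form. C1-C3 joins the ring carbon beside the carbonyl group to the methylene end, and C5-C6 joins the ring carbon beside the oxygen to the alkene carbon that bears the pentafluorophenyl group. The alkene bond C3-C6 drops to a single bond in the same step. Within the pyrone ring, C1-C9 and C2-C5 each drop to a single bond, and C9-C2 rises to a double bond. No bond breaks as drawn: the ring oxygen and the carbonyl group stay in the molecule and still link C5 to C1.

The product `O=C1O[C@H:5]2[CH:2]=[CH:9][C@@H:1]1[CH2:3][C@H:6]2c1c(F)c(F)c(F)c(F)c1F` holds a new six-membered carbon ring made of C1, C9, C2, C5, C6 and C3, and the oxygen and carbonyl group span it as a bridge. C1 and C5 are now saturated bridgeheads with one hydrogen each, C6 bears the pentafluorophenyl group and one hydrogen, and C3 is a ring methylene group. The drawing fixes the configuration at C1, C5 and C6.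

Barriers from the separated molecules, in electronic energy, in the gas phase, on geometries optimised at B3LYP-D3(BJ)/def2-SVP. The barrier of this step: 26.8 kcal/mol at B3LYP/def2-SVP; 15.5 kcal/mol at B3LYP-D3(BJ)/def2-SVP; the move, -11.3 kcal/mol. Over 31 steps of the class, computed alike, that change has a median of -12.5 kcal/mol; its middle eight tenths run from -13.8 kcal/mol to -11.2 kcal/mol: this step lies inside that span. In eight of ten or more of these steps the class's median, added to the barrier at B3LYP/def2-SVP, gave the barrier at B3LYP-D3(BJ)/def2-SVP to within 1.3 kcal/mol: on a next step of the class computed alike allow for that much. For this step the sum is 14.3 kcal/mol and the barrier at B3LYP-D3(BJ)/def2-SVP 15.5 kcal/mol: 1.2 kcal/mol apart, within the allowance.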